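`C/[N:9]=[C:4](\O)[C:5](C)=[CH2:1]`

What can I read off this drawing, and how high is the barrier of the step it shows?

Start with the groups on the reacting atoms: N9 carries a methyl group, C4 a hydroxyl group and C5 a methyl group, while C1 is a methylene end with two hydrogens. Drawn with its labels, the step is `C/[N:9]=[C:4](\O)[C:5](C)=[CH2:1]>>C[N:9]1[CH2:1][C:5](C)=[C:4]1O`.

In this step a carbon-nitrogen bond forms, a carbon-carbon single bond becomes a double bond, a carbon-carbon double bond becomes a single bond and a carbon-nitrogen double bond becomes a single bond; the steps of its class, steps that start from one molecule, taken from a public data set and computed anew, all share this pattern of bonds between the same elements.

Of a structure only the changing bonds, and which of them have an atom in common, decide on membership; 9 non-hydrogen atoms is the largest member's size.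

Now follow the reactant along its chain. C1 is double-bonded to C5, C5 is singly bonded to C4, and C4 is double-bonded to N9, so the two double bonds stand on either side of C4-C5. This is one neutral molecule, and the two ends of that chain, C1 and N9, have no bond between them as drawn. One bond forms in this step and none breaks. C1-N9 forms and joins those two ends. C5-C1 drops to a single bond, C4-C5 rises to a double bond, and C4-N9 drops to a single bond. What is new in the product is a ring of N9, C1, C5 and C4. In it N9 bears three single bonds, C1 is a ring methylene, and C4, with its hydroxyl group, shares the ring's one double bond with C5, which has its methyl group.

One level throughout, B3LYP-D3(BJ)/def2-SVP, gas phase, geometries and harmonic frequencies included; in this class one molecule passes through the saddle point; each barrier is taken from the minimum at the reactant end of the path.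

No vibration is ever at rest; what all of them keep at absolute zero is the zero-point energy, and its change enters the barrier.

With zero-point energy the barrier of this step reads 49.2 kcal/mol, in electronic energy 50.6 kcal/mol: they differ by the correction, -1.4 kcal/mol.

Counted over 212 of the class's steps, the correction has a median of -1.3 kcal/mol; the middle four fifths reach from -2.0 kcal/mol to -0.8 kcal/mol; the step told here lies inside that range.

With 1.3 kcal/mol taken off, the electronic barrier met the barrier with zero-point energy within 0.7 kcal/mol in at least four of five counted steps; the same serves for a further step of the class.

Tried on this step: 50.6 kcal/mol with 1.3 kcal/mol taken off comes to 49.3 kcal/mol; the calculation gives 49.2 kcal/mol: 0.1 kcal/mol off, inside the margin.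

How often such an estimate holds was counted on some computed cases of the class; for further cases it may hold less often.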